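`C/[C:8]([N:5]=[CH2:6])=[N:7]/[CH:1]1[O:9][CH2:4]1`

Ring of the reacting atoms, for my own reference: at the saddle point it has eight atoms, H4, C6, N5, C8, N7, C1, O9 and C4, closing back on H4. The step is `C/[C:8]([N:5]=[CH2:6])=[N:7]/[CH:1]1[O:9][CH2:4]1>>C[C:8](=[N:5]/[CH3:6])/[N:7]=[CH:1]\[CH:4]=[O:9]`.

Reading the drawn structures: on the left, C1, C4 and O9 make a three-membered ring, and N7 hangs on C1. N7 is double-bonded to C8. C8 carries a methyl group and N5, and N5 is double-bonded to the methylene end, C6. On the right the three-membered ring is gone and the chain is open. One bond forms, C6-H4, and two break, C4-H4 and C1-O9. The remaining changes run along the chain. C4-O9 rises to a double bond, C1-N7 rises to a double bond and C8-N5 rises to a double bond. C8-N7 drops to a single bond and C6-N5 drops to a single bond. In the product, C6 is a methyl group on N5 and C4 is a carbonyl carbon.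

The saddle point and the minima on both sides were optimised at B3LYP-D3(BJ)/def2-SVP, in gas phase. M06-2X/def2-TZVP and ωB97M-V/def2-TZVP are single points on those geometries. What is open: how high is this barrier, how far does the number differ from level to level, and what reaction energy comes with each level?

Convention for these notes: barriers are counted from the minimum at the reactant end of the path; unless something else is named they are given in electronic energy, in the gas phase, at B3LYP-D3(BJ)/def2-SVP.

I take the shifts ahead of the barriers themselves, starting from the level of the geometries. Set against B3LYP-D3(BJ)/def2-SVP, M06-2X/def2-TZVP//B3LYP-D3(BJ)/def2-SVP raises the barrier, counted from the minimum at the reactant end of the path, by 13.8 kcal/mol, both in electronic energy in the gas phase. The second single point gets its own line: set against B3LYP-D3(BJ)/def2-SVP, ωB97M-V/def2-TZVP//B3LYP-D3(BJ)/def2-SVP raises the barrier, counted from the minimum at the reactant end of the path, by 11.3 kcal/mol, both in electronic energy in the gas phase.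

Now the barriers, in the same order of levels. For this transfer of H4 from C4 to C6, on the geometries optimised at B3LYP-D3(BJ)/def2-SVP, the saddle point's and those of the minima on both sides, the barrier in electronic energy above the minimum at the reactant end of the path in the gas phase comes to 40.4 kcal/mol at B3LYP-D3(BJ)/def2-SVP, 54.3 kcal/mol at M06-2X/def2-TZVP and 51.7 kcal/mol at ωB97M-V/def2-TZVP.

Then the energy of the whole step, product minimum against reactant minimum. The calculation has a -20.1 kcal/mol reaction energy in electronic energy between the minima at the two ends of the path at B3LYP-D3(BJ)/def2-SVP in the gas phase. The next entry in my notes is a -13.1 kcal/mol reaction energy in electronic energy between the minima at the two ends of the path at M06-2X/def2-TZVP//B3LYP-D3(BJ)/def2-SVP in the gas phase. The last entry is a -15.3 kcal/mol reaction energy in electronic energy between the minima at the two ends of the path at ωB97M-V/def2-TZVP//B3LYP-D3(BJ)/def2-SVP in the gas phase.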